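What sits on the reacting atoms? The step as drawn is `Fc1cccc([C:7]2=[CH:8][C@@H:4]3O[C@H:3]2[CH:1]=[CH:5]3)c1>>Fc1cccc(-[c:7]2[cH:8][cH:4]o[cH:3]2)c1.[CH:5]#[CH:1]`. The fluorophenyl group stands on C7, which carries a double bond to C8. C3 and C4 are bridgeheads that share the ring oxygen, and C1 and C5 carry only hydrogen. To reach the products, C4-C5 and C3-C1 must break. C4-C8 and C7-C3 each rise to a double bond, and C8-C7 drops to a single bond. C1-C5 becomes the triple bond of the departing alkyne.

As drawn, from left to right, this step is a retro-Diels-Alder loss of an alkyne from a 7-oxanorbornadiene to a furan.

What would one expect from these structures alone? The forecaster reasoned that the step would release the tension of the bicyclic frame and would gain a stabilised furan ring. It expected a cost from forming a small alkyne and from trading two sigma bonds for two pi bonds. The forecaster concluded that the step should end slightly uphill in electronic energy. It pictured both breaking bonds stretched in one concerted transition state. The forecaster thought the fluorophenyl group on C7 should change the barrier only slightly.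

What must be fixed before any number can mean something? Barriers are counted from the reactant at its lowest located minimum; unless something else is named they are given in electronic energy, in the gas phase, at ωB97M-V/def2-TZVP//B3LYP-D3(BJ)/def2-SVP. How high is the barrier, then? The calculation gives a barrier of 41.6 kcal/mol in electronic energy above the reactant at its lowest located minimum at ωB97M-V/def2-TZVP//B3LYP-D3(BJ)/def2-SVP in the gas phase. The blind forecast of 33.0 kcal/mol for the barrier in electronic energy above the reactant at its lowest located minimum at ωB97M-V/def2-TZVP//B3LYP-D3(BJ)/def2-SVP in the gas phase lies 8.6 kcal/mol under the calculated value.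

Is that bare figure the one to quote? Zero-point energy is the vibrational energy that a molecule keeps even in its lowest state. Counted with that term, the step has a barrier of 38.3 kcal/mol in electronic energy with zero-point energy above the reactant at its lowest located minimum at ωB97M-V/def2-TZVP//B3LYP-D3(BJ)/def2-SVP in the gas phase. Going from electronic energy to electronic energy with zero-point energy at B3LYP-D3(BJ)/def2-SVP in the gas phase lowers the barrier, counted from the reactant at its lowest located minimum, by 3.2 kcal/mol.

What does enthalpy make of it? That count shows a barrier of 39.0 kcal/mol in enthalpy above the reactant at its lowest located minimum at ωB97M-V/def2-TZVP//B3LYP-D3(BJ)/def2-SVP in the gas phase. Going from electronic energy to enthalpy at B3LYP-D3(BJ)/def2-SVP in the gas phase lowers the barrier, counted from the reactant at its lowest located minimum, by 2.6 kcal/mol.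

And free energy? The harmonic treatment shows a barrier of 37.8 kcal/mol in free energy (harmonic, 1 atm) above the reactant at its lowest located minimum at ωB97M-V/def2-TZVP//B3LYP-D3(BJ)/def2-SVP in the gas phase. Going from electronic energy to free energy (harmonic, 1 atm) at B3LYP-D3(BJ)/def2-SVP in the gas phase lowers the barrier, counted from the reactant at its lowest located minimum, by 3.8 kcal/mol. Does the handling of low modes matter? Their separate treatment yields a barrier of 37.8 kcal/mol in free energy (low modes after Grimme, 1 atm) above the reactant at its lowest located minimum at ωB97M-V/def2-TZVP//B3LYP-D3(BJ)/def2-SVP in the gas phase. What of the standard state? The harmonic count then stands at a barrier of 37.8 kcal/mol in free energy (harmonic, 1 M) above the reactant at its lowest located minimum at ωB97M-V/def2-TZVP//B3LYP-D3(BJ)/def2-SVP in the gas phase. The low-mode count stands at a barrier of 37.8 kcal/mol in free energy (low modes after Grimme, 1 M) above the reactant at its lowest located minimum at ωB97M-V/def2-TZVP//B3LYP-D3(BJ)/def2-SVP in the gas phase.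

What do other levels say on identical geometries? With the saddle point and the minima on both sides kept as optimised at B3LYP-D3(BJ)/def2-SVP, the barrier in electronic energy above the reactant at its lowest located minimum in the gas phase comes to 36.9 kcal/mol at B3LYP-D3(BJ)/def2-SVP, 42.6 kcal/mol at ωB97X-D/6-311+G(d,p), 42.2 kcal/mol at ωB97X-D/def2-TZVP and 41.6 kcal/mol at ωB97M-V/def2-TZVP. How large is each step away from the geometry's own level? Going from B3LYP-D3(BJ)/def2-SVP to ωB97X-D/6-311+G(d,p)//B3LYP-D3(BJ)/def2-SVP, in electronic energy in the gas phase, raises the barrier, counted from the reactant at its lowest located minimum, by 5.6 kcal/mol. Going from B3LYP-D3(BJ)/def2-SVP to ωB97X-D/def2-TZVP//B3LYP-D3(BJ)/def2-SVP, in electronic energy in the gas phase, raises the barrier, counted from the reactant at its lowest located minimum, by 5.2 kcal/mol.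

Where does the step lead? The path closes on a reaction energy in electronic energy between the minima at the two ends of the path at ωB97M-V/def2-TZVP//B3LYP-D3(BJ)/def2-SVP in the gas phase that comes to 13.3 kcal/mol. Beside it stands a reaction energy in electronic energy between the minima at the two ends of the path at B3LYP-D3(BJ)/def2-SVP in the gas phase that comes to 11.6 kcal/mol. The calculation also yields a reaction energy in electronic energy between the separate, relaxed molecules of the two sides at ωB97M-V/def2-TZVP//B3LYP-D3(BJ)/def2-SVP in the gas phase that comes to 16.3 kcal/mol. The blind forecast of 4.0 kcal/mol for the reaction energy in electronic energy between the separate, relaxed molecules of the two sides at ωB97M-V/def2-TZVP//B3LYP-D3(BJ)/def2-SVP in the gas phase lies 12.3 kcal/mol under the calculated value.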